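Let us start at the board with what sits on the reacting atoms in `COC(=O)C[N+:9](=[CH2:7])[O-:3].CS(=O)(=O)[C:2]#[N:5]>>COC(=O)C[N:9]1[CH2:7][N:5]=[C:2](S(C)(=O)=O)[O:3]1`. In the left-hand molecule, N9 carries a formal positive charge and has three neighbours. O3 is bonded to it and bears the formal negative charge. C7 is a methylene end, double-bonded to N9. The third neighbour of N9 is another methylene group, and that group leads on to a methyl ester. In the right-hand molecule, C2 and N5 are joined by a triple bond. N5 has no other neighbour, and C2 carries a methylsulfonyl group through its sulfur.

The step drawn here, read from left to right, is a 1,3-dipolar cycloaddition of a nitrone to a cyano group.

Now we read the drawn change. Reading the labels across the arrow, C7 ends up bonded to N5 and O3 ends up bonded to C2, so two bonds form: C7-N5 and O3-C2. Then C7-N9 drops to a single bond and N5-C2 drops to a double bond. The new ring holds five atoms: N9, C7, N5, C2 and O3. The ester side chain stays on N9, and the sulfonyl group stays on C2. The formal charges on N9 and O3 are gone in the drawn product.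

For the energies we are about to write up, unless the sentence names something else, read every energy as electronic energy at B3LYP-D3(BJ)/def2-SVP in the gas phase and every barrier as measured from the complex of the two partners. Bond orders are Wiberg bond orders in the IAO basis and charges are IAO charges.

We keep our eyes on C7 and N5, and on O3 and C2, as we walk from the reactant end. In the calculation, once 26% of the stretch of the path in which the bonds change lies behind, the electronic energy at B3LYP-D3(BJ)/def2-SVP in the gas phase has come to 6.2 kcal/mol above the complex of the two partners; C7-N5 measures 2.40 Å (bond order 0.13), O3-C2 measures 2.17 Å (0.18).

Where does the transition state lie? The transition state is reached at 54% of the stretch of the path in which the bonds change. The atoms to look at there are again C7, N5, O3 and C2: once 54% of the stretch of the path in which the bonds change lies behind, the electronic energy at B3LYP-D3(BJ)/def2-SVP in the gas phase has come to 10.9 kcal/mol above the complex of the two partners; C7-N5 measures 2.05 Å (bond order 0.39), O3-C2 measures 1.89 Å (0.43).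

How high is that saddle point? The calculation gives a barrier of 10.9 kcal/mol at B3LYP-D3(BJ)/def2-SVP in the gas phase, in electronic energy, above the complex of the two partners. Beside it stands a barrier of 12.9 kcal/mol at ωB97M-V/def2-TZVP//B3LYP-D3(BJ)/def2-SVP in the gas phase, in electronic energy, above the complex of the two partners.

The path has a single stage.

Do C7-N5 and O3-C2 change together, or one after the other? Along the path C7-N5 and O3-C2 change together. Taking each bond on its own, C7-N5 has made half of its change by 62% of the stretch of the path in which the bonds change, and O3-C2 has made half of its change by 63% of that stretch.

How far have the two new bonds come in bond order at the transition state? At the transition state the two forming bonds stand, on average, at 38% of their change in bond order; under 40% counts as early and over 60% as late, so it is early; the per cent of the stretch measures something else, the place on the way.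

At 54% of the stretch of the path in which the bonds change, the path is not yet at its end: the energy there lies 34.0 kcal/mol above the minimum at the product end of the path. The step as drawn comes with a reaction energy of -23.1 kcal/mol at B3LYP-D3(BJ)/def2-SVP in the gas phase, in electronic energy, between the minima at the two ends of the path.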